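What can be read off the drawing before any number is asked for? The reactant is `[H]/[N:4]=[CH:5]/CN[CH:9]([OH:1])[CH:2]=C`. C9 carries three things: the hydroxyl group with O1 and H1, a nitrogen of the chain, and the vinyl group through C2. That chain nitrogen is joined by a methylene group to C5, the carbon of an imine whose nitrogen is N4. The product is `C=[CH:2][CH:5](CN[CH:9]=[O:1])[NH2:4]`. Comparing the two drawings, C5-C2 forms and N4-H1 forms, while C9-C2 breaks and O1-H1 breaks. C9-O1 rises to a double bond, and C5-N4 drops to a single bond. The atoms H1, O1, C9, C2, C5 and N4 make up a ring of six atoms at the transition state.

What would one say about the course from these drawings alone? A forecaster reasoned that moving a hydrogen between two electronegative atoms should be cheap and should cover only a short distance. It reasoned that the shift of the vinyl carbon should demand a large rearrangement of heavy atoms, so the carbon shift should trail the hydrogen. The forecaster therefore expected N4-H1 to change before C9-C2. It pictured a path over one transition state that would show two phases, a hydrogen shift and then a carbon shift. The forecaster thought the carbon migration would be little advanced at the top and the hydrogen transfer largely done, so it judged the transition state to be central. The forecaster argued that breaking a carbon-carbon bond in such a ring should be costly, and that the alkene on C2 would give only some help.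

Two conventions have to be fixed before any number can be trusted. For the bonds, by bond order is meant the Wiberg bond order in the IAO basis. For the energies, barriers are counted from the minimum at the reactant end of the path; unless something else is named they are given in electronic energy, in the gas phase, at B3LYP-D3(BJ)/def2-SVP.

Where do the four changing bonds stand at a point toward the reactant end, and what has been paid there? In the calculation, 26% into the stretch of the path in which the bonds change, the electronic energy at B3LYP-D3(BJ)/def2-SVP in the gas phase stands at 27.3 kcal/mol above the minimum at the reactant end of the path; C5-C2 is 2.20 Å long (bond order 0.17), N4-H1 is 1.50 Å long (0.22), C9-C2 is 1.66 Å long (0.87), O1-H1 is 1.01 Å long (0.66). The thing to watch next is H1 between its two partners, and then C2 between its two carbons.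

How high is the top? The computed path has a barrier of 43.5 kcal/mol in electronic energy above the minimum at the reactant end of the path at B3LYP-D3(BJ)/def2-SVP in the gas phase. A second functional on the same geometry yields a barrier of 49.2 kcal/mol in electronic energy above the minimum at the reactant end of the path at ωB97M-V/def2-TZVP//B3LYP-D3(BJ)/def2-SVP in the gas phase. On the height: the blind forecast of 35.0 kcal/mol for the barrier in electronic energy above the minimum at the reactant end of the path at B3LYP-D3(BJ)/def2-SVP in the gas phase came out 8.5 kcal/mol too low.

Where on the path does that top sit? By the calculation, the transition state lies at 46% of the stretch of the path in which the bonds change. The blind forecast that the transition state would be central holds: judged by how far the bond changes have come, the transition state is central.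

Do the hydrogen and the carbon move in sequence? For the hydrogen, N4-H1 reaches half of its change at 37% of the stretch of the path in which the bonds change. For the bond that lets the vinyl group go, C9-C2 reaches half of its change at 56% of that stretch. As to the sequence, the blind forecast that N4-H1 would change before C9-C2 along the path holds: along the path N4-H1 changes before C9-C2.

Does that spacing split the path into separate parts? Regarding its shape, the forecast that the path would run in two stages does not hold: the path runs in one stage.

What remains to be settled is where the atoms stand close to the product end, with H1 on nitrogen and C2 on its new carbon. There, 97% into the stretch of the path in which the bonds change, the electronic energy at B3LYP-D3(BJ)/def2-SVP in the gas phase stands at 1.3 kcal/mol above the minimum at the reactant end of the path; C5-C2 is 1.64 Å long (bond order 0.93), N4-H1 is 1.02 Å long (0.86), C9-C2 is 2.27 Å long (0.08), O1-H1 is 1.80 Å long (0.06).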